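Look at this step with me, as a forecaster did who had the structures alone: `COC(=O)[C:2]1=[C:6](c2cccc(F)c2)[CH2:9][S:5](=O)(=O)[CH2:4]1>>COC(=O)[C:2]([C:6](c1cccc(F)c1)=[CH2:9])=[CH2:4].O=[S:5]=O`. The forecaster thought of sulfur dioxide leaving the ring in one go and of the ring double bond moving outward to give a diene.

As drawn, from left to right, this step is a cheletropic loss of sulfur dioxide from a 3-sulfolene to a diene.

What can you read off the drawing? The ring has five atoms, with S5 joined to C4 and C9 and a double bond between C2 and C6. The ester group stands on C2 and the fluorophenyl ring on C6. Two bonds break, C9-S5 and C4-S5. C9-C6 and C2-C4 rise to double bonds, and C6-C2 drops to a single bond.

What about the barrier? The forecaster reasoned that neither group stood directly on a breaking bond. It expected them to have a slight effect only. Both groups should favour the forming diene over the starting alkene, and that should lower the barrier slightly.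

And the lengths at the saddle point? The forecaster assumed that both carbon-sulfur bonds would be stretched substantially and by similar amounts. The forecaster reasoned that the two bonds were unequal and that C4-S5 beside the ester-bearing carbon would end up a little longer than C9-S5.

What should the transition state look like? The forecaster pictured it as central, and it reasoned that the products would release little electronic energy.

Now open the calculation. The path has a single stage, with a single imaginary frequency of 327i cm-1 at the saddle point. In that mode, C9-S5 makes up 50% of the stretching of the two breaking bonds in the imaginary mode, and C4-S5 makes up 50% of the stretching of the two breaking bonds in the imaginary mode.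

Start from the ring, where the optimised structure has a C9-S5 distance of 1.84 Å at the reactant end of the path and a C4-S5 distance of 1.83 Å. The saddle point has a C9-S5 distance of 2.33 Å at the transition state. The forecast of 2.30 Å for C9-S5 was 0.03 Å too short, which counts as a hit. The second breaking bond comes with a C4-S5 distance of 2.32 Å. The forecast of 2.40 Å for C4-S5 was 0.08 Å too long, which counts as a hit. C9-S5 at the transition state, 2.33 Å, and C4-S5, 2.32 Å, are about the same.

How far have these bonds come? By bond order is meant the Wiberg bond order in the IAO basis, by charge the IAO charge. The saddle point carries C9-S5 with a bond order of 0.33 at the transition state and C4-S5 with a bond order of 0.34. In the carbon frame you find C9-C6 with a bond order of 1.39, C2-C4 with a bond order of 1.37 and C6-C2 with a bond order of 1.38. Put as progress, C9-S5 stands at 59% of its change in bond order, and C4-S5 stands at 55% of its change in bond order. On average the two breaking bonds stand at 57% of their change in bond order. The same structure has a synchronicity of 0.96 at the transition state. The blind forecast that the transition state would be central holds: the transition state is central.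

What about the sulfur? It carries 1.93 e on S5 at the reactant end of the path, and then 1.52 e on S5 at the transition state.

So how high is the climb? The level is B3LYP-D3(BJ)/def2-SVP in the gas phase and the energies are given in electronic energy, unless something else is named; a barrier is counted from the reactant at its lowest located minimum. Compare the two sides of the step, and you get a reaction energy in electronic energy between the separate, relaxed molecules of the two sides at B3LYP-D3(BJ)/def2-SVP in the gas phase that comes to 8.5 kcal/mol. At this level the step takes up electronic energy rather than releasing any, so the products lie higher than the forecaster guessed. Now take the same structures to other methods. One gives a barrier in electronic energy above the reactant at its lowest located minimum at B3LYP-D3(BJ)/def2-TZVP//B3LYP-D3(BJ)/def2-SVP in the gas phase that comes to 25.6 kcal/mol. A second gives a barrier in electronic energy above the reactant at its lowest located minimum at PBE0-D3(BJ)/def2-SVP//B3LYP-D3(BJ)/def2-SVP in the gas phase that comes to 27.6 kcal/mol. A third gives a barrier in electronic energy above the reactant at its lowest located minimum at ωB97X-D/6-311+G(d,p)//B3LYP-D3(BJ)/def2-SVP in the gas phase that comes to 29.6 kcal/mol. Back at the starting method, the calculation has a barrier in electronic energy above the reactant at its lowest located minimum at B3LYP-D3(BJ)/def2-SVP in the gas phase that comes to 19.7 kcal/mol. The blind forecast of 34.0 kcal/mol for the barrier in electronic energy above the reactant at its lowest located minimum at B3LYP-D3(BJ)/def2-SVP in the gas phase was 14.3 kcal/mol too high. The def2-SVP basis is too small for the bonds of oxidised sulfur. On the same geometries the more reliable ωB97M-V/def2-TZVP gives this step a barrier of 33.3 kcal/mol and a reaction energy of +16.7 kcal/mol.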